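The question is how `[O-][N+]#CBr` can add across `C=CC(=O)OCC#N`, which two orientations are open to it, and how high the barrier of each is.

In `Br[C:1]#[N+:8][O-:4]` the bromine sits on C1, a triple bond joins C1 to N8, and O4 is bonded to N8 at the other end of the chain. N8 bears the formal plus charge and O4 the formal minus charge. In `N#CCOC(=O)[CH:9]=[CH2:6]` a double bond joins C9 to C6. C9 bears one hydrogen and the ester group, whose oxygen leads through a methylene group to the cyano group, while C6 bears two hydrogens and nothing else. Each molecule therefore has two unlike ends, and two pairings are possible.

On the path called substituted carbon at oxygen, C1-C6 and O4-C9 form. The product is `N#CCOC(=O)[C@H:9]1[CH2:6][C:1](Br)=[N:8][O:4]1`, a ring of five atoms that runs C9, O4, N8, C1, C6 and back to C9. On the path called substituted carbon at carbon, C1-C9 and O4-C6 form. The product is `N#CCOC(=O)[C@H:9]1[CH2:6][O:4][N:8]=[C:1]1Br`, again a ring of five atoms, this one running C9, C1, N8, O4, C6 and back to C9. In both orientations C6-C9 drops to a single bond and C1-N8 ends as the double bond of the ring.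

From the structures one would expect the ester group to polarize the alkene. The forecaster mistook C6 for the end that reacts with an electrophilic partner, and C9 for the end that accepts a nucleophilic oxygen, when in fact the ester group makes C6 the electrophilic end. The forecaster reasoned that this supposed polarity would pair C1 with C6 and O4 with C9. The forecaster argued that the other orientation would bring the bromine on C1 and the ester group on C9 next to each other across the forming C1-C9 bond. The forecaster expected that the substituted carbon at oxygen path would have the lower barrier.

Unless something else is named, an energy here is an electronic energy at ωB97M-V/def2-TZVP on geometries from B3LYP-D3(BJ)/def2-SVP in the gas phase, and a barrier is counted from the separated molecules. The blind forecast that the substituted carbon at oxygen path would have the lower barrier does not hold: the barrier in electronic energy above the separated molecules at ωB97M-V/def2-TZVP//B3LYP-D3(BJ)/def2-SVP in the gas phase on the substituted carbon at carbon path, 7.7 kcal/mol, and that on the substituted carbon at oxygen path, 7.1 kcal/mol, are about the same. Put as a single difference, the barrier in electronic energy above the separated molecules at ωB97M-V/def2-TZVP//B3LYP-D3(BJ)/def2-SVP in the gas phase of the substituted carbon at oxygen path and that of the substituted carbon at carbon path lie 0.6 kcal/mol apart, which counts as about the same. For the question set at the start, the substituted carbon at oxygen path and the substituted carbon at carbon path lie too close to name a winner.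

The transition states come next. In both, the reacting atoms form a ring of five atoms, and the ester carbonyl group is s-cis to the reacting double bond. By bond order is meant the Wiberg bond order in the IAO basis, by charge the IAO charge, at B3LYP-D3(BJ)/def2-SVP. How far along are the two structures? The transition state is early in both paths. Bond by bond, C1-C6 has made 28% of its change in bond order at the transition state of the substituted carbon at oxygen path, and O4-C9 has made 18% of its change in bond order. Turning to the other orientation, C1-C9 has made 25% of its change in bond order at the transition state of the substituted carbon at carbon path, and O4-C6 has made 28% of its change in bond order. At the transition state of the substituted carbon at carbon path, O4-C6 and C1-C9 are about equally far along.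

The charges divide into two groups of atoms. For the atoms of the three-atom chain, the two paths are about the same in the charge on C1 and the charge on O4, all at the transition state. For the two alkene carbons, the optimised structure of one orientation carries C6 with a charge of -0.25 e at the transition state of the substituted carbon at oxygen path and C9 with a charge of -0.17 e. The optimised structure of the other carries C9 with a charge of -0.22 e at the transition state of the substituted carbon at carbon path and C6 with a charge of -0.20 e.

The two rings remain to be compared. They contain the same atoms and differ in what C9 is bonded to, O4 in `N#CCOC(=O)[C@H:9]1[CH2:6][C:1](Br)=[N:8][O:4]1` and C1 in `N#CCOC(=O)[C@H]1CON=C1Br`. For these products, the reaction energy in electronic energy between the separate, relaxed molecules of the two sides at ωB97M-V/def2-TZVP//B3LYP-D3(BJ)/def2-SVP in the gas phase on the substituted carbon at carbon path, -53.0 kcal/mol, and that on the substituted carbon at oxygen path, -54.0 kcal/mol, are about the same. A second pair of barriers completes the answer: the barrier in electronic energy above the separated molecules at B3LYP-D3(BJ)/def2-SVP in the gas phase on the substituted carbon at carbon path, 2.7 kcal/mol, and that on the substituted carbon at oxygen path, 2.3 kcal/mol, are about the same.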